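Start at the reactant end, with nothing yet changed, and ask only what the drawing shows. The reactant is `C[Si](C)(C)/[CH:1]=[CH:9]/[O:7][CH2:6]/[CH:2]=[CH:3]\C`. An oxygen, O7, links two carbon chains. On one side it is bonded to C9, which is doubly bonded to C1, and C1 bears the trimethylsilyl group. On the other side it is bonded to the methylene carbon C6, which is attached to C2, and C2 is doubly bonded to C3, the carbon that bears a methyl group. The product is `C[Si](C)(C)[C@@H:1]([C@@H:3](C)[CH:2]=[CH2:6])[CH:9]=[O:7]`.

What has to happen between the two drawings? C1-C3 forms. O7-C6 breaks. C9-O7 rises to a double bond, and C6-C2 rises to a double bond. C1-C9 drops to a single bond, and C2-C3 drops to a single bond. The reacting atoms C1, C9, O7, C6, C2 and C3 form a ring of six atoms at the transition state, and its shape is a chair.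

The drawings leave several things open. Where on the path does the transition state lie? How high is it? Do the forming bond and the breaking bond change as a pair, or in sequence?

Before any number is read, its meaning has to be fixed. For the energies, the level is B3LYP-D3(BJ)/def2-SVP in the gas phase and the energies are given in electronic energy, unless something else is named; a barrier is counted from the minimum at the reactant end of the path. For the bonds, bond orders are Wiberg bond orders in the IAO basis and charges are IAO charges.

Now the start of the stretch. What there is to look at is the distance between the two carbon ends and the state of the carbon-oxygen link to the methylene group. In the calculation, 3% into the stretch of the path in which the bonds change, the electronic energy at B3LYP-D3(BJ)/def2-SVP in the gas phase stands at 13.9 kcal/mol above the minimum at the reactant end of the path; C1-C3 is 2.71 Å long (bond order 0.04), O7-C6 is 1.51 Å long (0.85).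

The next thing to know is where the top of the path lies and what the same two bonds look like there. On its position, the transition state lies at 38% of the stretch of the path in which the bonds change. At that place on the computed path, 38% into the stretch of the path in which the bonds change, the electronic energy at B3LYP-D3(BJ)/def2-SVP in the gas phase stands at 27.0 kcal/mol above the minimum at the reactant end of the path; C1-C3 is 2.41 Å long (bond order 0.29), O7-C6 is 1.98 Å long (0.39).

How high is the climb, then, as a barrier? The computed path yields a barrier of 27.0 kcal/mol in electronic energy above the minimum at the reactant end of the path at B3LYP-D3(BJ)/def2-SVP in the gas phase. A sceptic does not rest on one figure alone. Beside it stands a barrier of 32.9 kcal/mol in electronic energy above the minimum at the reactant end of the path at ωB97M-V/def2-TZVP//B3LYP-D3(BJ)/def2-SVP in the gas phase.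

One question remains, the one about sequence. A single point on the path is only one snapshot, and the question concerns the whole stretch. The answer comes from following both bond orders from one end to the other: along the path O7-C6 changes before C1-C3.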